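My question is about `C=C[N:6]=[N+:4]=[N-:7].C[C:8]#[C:3]C(F)F>>C=C[n:6]1[n:4][n:7][c:8](C)[c:3]1C(F)F`: which bonds have to change, and how far does its barrier move between two kinds of calculation?

The bonds to be made are N6-C3 and N7-C8, one at each end of the azide's chain of nitrogens. As drawn, from left to right, this step is a 1,3-dipolar cycloaddition of an azide to an alkyne. In the azide `C=C[N:6]=[N+:4]=[N-:7]`, N6 carries a vinyl group and is joined to the central N4, which has the formal positive charge. N4 is joined in turn to the terminal N7, which has the formal negative charge. The alkyne `C[C:8]#[C:3]C(F)F` has its triple bond between C3 and C8: C3 bears a difluoromethyl group and C8 bears a methyl group. The product `C=C[n:6]1[n:4][n:7][c:8](C)[c:3]1C(F)F` is new in its five-membered ring of three nitrogens and two carbons, drawn with no formal charge. In that ring the vinyl-bearing N6 is bonded to the difluoromethyl-bearing C3, and N7 to the methyl-bearing C8.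

On geometries from B3LYP-D3(BJ)/def2-SVP throughout: electronic energies in the gas phase, with barriers from the complex of the two partners. The barrier of this step: 25.7 kcal/mol at M06-2X/def2-TZVP; 23.6 kcal/mol at ωB97M-V/def2-TZVP; the move, -2.1 kcal/mol. Computed alike, 93 steps of its class show a median move of -2.4 kcal/mol; eight of ten moves range from -2.8 kcal/mol to -1.9 kcal/mol: this step lies inside that span. The rule to carry over to a next step of this class computed alike: barrier at M06-2X/def2-TZVP plus the class's median gives the barrier at ωB97M-V/def2-TZVP, within 0.5 kcal/mol for eight of ten or more of the steps counted. This step's own barriers, 25.7 kcal/mol at M06-2X/def2-TZVP and 23.6 kcal/mol at ωB97M-V/def2-TZVP, differ by 2.1 kcal/mol; after the median is added the sum, 23.3 kcal/mol, stands 0.3 kcal/mol away, within the allowance. The 93 steps counted include this step.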